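A: Look at `N#C[C:1]#[C:4][C:2](N)=[O:3]` and `[CH:1]#[C:4][C:2](N)=[O:3]` as drawn. In both, C2 carries the nitrogen and the carbonyl oxygen O3, and C4 links C2 to the alkyne end C1. The one difference is the group on C1: a cyano group in the first, a hydrogen in the second.

B: What has to happen to those atoms?

A: The reaction is `N#C[C:1]#[C:4][C:2](N)=[O:3]>>N#C[C:1](=[O:3])[C:4]#[C:2]N`. O3-C1 forms and C2-O3 breaks, and the reacting atoms form a ring of four atoms at the transition state.

B: Then the varied group stands on an atom that gains a bond. What would one expect from the structures?

A: The forecaster reasoned that the cyano group would pull electron density away from C1. It expected C1 to become more electrophilic and the approach of O3 to cost less. The cyano group should also stabilise the charge developing on the bent alkyne framework better than a hydrogen could. The hydrogen member would have none of this help. The forecaster concluded that the cyano member would have the lower barrier by a moderate margin. What follows is electronic energy at ωB97M-V/def2-TZVP on geometries from B3LYP-D3(BJ)/def2-SVP in the gas phase wherever nothing else is named, with each barrier counted from the minimum at the reactant end of the path. On the order of the two barriers: the blind forecast that the cyano member would have the lower barrier does not hold: the barrier in electronic energy above the minimum at the reactant end of the path at ωB97M-V/def2-TZVP//B3LYP-D3(BJ)/def2-SVP in the gas phase for the hydrogen member, 79.8 kcal/mol, is lower than that for the cyano member, 82.1 kcal/mol. The blind forecast of 4.0 kcal/mol for the gap by which the cyano member would lie below the other, both barriers taken in electronic energy above the minimum at the reactant end of the path at ωB97M-V/def2-TZVP//B3LYP-D3(BJ)/def2-SVP in the gas phase, came out 6.3 kcal/mol too large.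

B: What does putting the cyano group on C1 do to the barrier?

A: In the calculation, the barrier in electronic energy above the minimum at the reactant end of the path at ωB97M-V/def2-TZVP//B3LYP-D3(BJ)/def2-SVP in the gas phase of the cyano member lies 2.3 kcal/mol above that of the hydrogen member.

B: The cyano group stands on C1. How do O3-C1 and then C2-O3 look at each transition state?

A: At the saddle point of each member, O3-C1 at the transition state of the cyano member, 1.33 Å, is shorter than C2-O3, 1.73 Å, and C2-O3 at the transition state of the hydrogen member, 1.71 Å, is longer than O3-C1, 1.33 Å. For what comes next, bond orders are Wiberg bond orders in the IAO basis, at B3LYP-D3(BJ)/def2-SVP.

B: How far have those two bonds come, and how evenly do they change?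

A: The two members are about the same in the O3-C1 distance, the C2-O3 distance, the mean share of their change in bond order that the two forming and breaking bonds have made and the synchronicity, all at the transition state.

B: Where does each transition state stand on the path, and where does each step end?

A: The transition state is late in both members. Turning to the end of the step, the reaction energy in electronic energy between the minima at the two ends of the path at ωB97M-V/def2-TZVP//B3LYP-D3(BJ)/def2-SVP in the gas phase for the hydrogen member, 16.6 kcal/mol, is lower than that for the cyano member, 18.0 kcal/mol.

B: And at the level used for the geometries, what barriers do the two members come to?

A: The calculation gives a barrier for the hydrogen member of 83.2 kcal/mol in electronic energy above the minimum at the reactant end of the path at B3LYP-D3(BJ)/def2-SVP in the gas phase. Beside it stands a barrier for the cyano member of 88.5 kcal/mol in electronic energy above the minimum at the reactant end of the path at B3LYP-D3(BJ)/def2-SVP in the gas phase.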